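Look at what is drawn: `c1(cc(c2c(c1)N[C@@H]([C:5]([O-:6])=O)N(S2(=O)=O)CCCc1ccccc1)Cl)Cl.[CH3:7][Cl:4]>>c1cccc(CCCN2S(c3c(N[C@H]2[C:5](=O)[O:6][CH3:7])cc(cc3Cl)Cl)(=O)=O)c1.[Cl-:4]`. O6 carries the formal negative charge and is bonded to C5, the carbon of the carboxylate group. C5 is attached to a ring carbon that stands between two ring nitrogens. C7 is a methyl carbon, with three hydrogens and one chlorine, Cl4. Compare the two sides: the O6-C7 bond forms and the C7-Cl4 bond breaks. As drawn, the step is an SN2 attack on an alkyl halide by a carboxylate. So what do you want to know? How high is the saddle point? And how many correct numbers can you quote for that one saddle point?

Let us fix the convention. Throughout, the scale is gas-phase electronic energy, from the isolated molecules, unless noted. Structures and energies come from OrbMol v2 (a neural network potential). So how high is it? The step has a barrier of 14.8 kcal/mol in electronic energy above the separated molecules. A single initial conformer stands behind the barrier.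

Now change the kind of energy. Your next stop is free energy, with low modes after Grimme. What is that treatment? Each vibration's entropy lies between that of a harmonic oscillator and that of a free rotor, the softer the vibration the closer to the rotor, while zero-point energy and enthalpy stay harmonic. The barrier measured from the separated molecules grows by 11.1 kcal/mol when free energy (298 K and 1 atm, Grimme's treatment of low modes) is used instead of electronic energy. That leaves the step with a barrier of 25.9 kcal/mol in free energy above the isolated molecules.

Now ask the other question: where do you put the zero? Return to the bare count, and the saddle point carries a barrier of 23.5 kcal/mol in electronic energy above the complex of both partners. The electronic barrier is 8.7 kcal/mol higher from the two partners' complex than from the isolated molecules. With the thermal terms back in, the same saddle point carries a barrier of 24.6 kcal/mol in free energy above the partners' complex. The potential approximates ωB97M-V with def2-TZVPD.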